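`CCC[C@H:5]([CH:3]=[CH2:8])[O:6][C:9](C)=[CH2:7]`

Six atoms make up the ring in which the bonds change: O6, C5, C3, C8, C7 and C9, in that sequence around it. The reaction as drawn is `CCC[C@H:5]([CH:3]=[CH2:8])[O:6][C:9](C)=[CH2:7]>>CCC/[CH:5]=[CH:3]/[CH2:8][CH2:7][C:9](C)=[O:6]`. The reactant, `CCC[C@H:5]([CH:3]=[CH2:8])[O:6][C:9](C)=[CH2:7]`, is an open-chain ether, and the sequence of six atoms is still open in it: its two ends, C8 and C7, are terminal methylene carbons with no bond between them. O6 carries two carbon neighbours. One of them is C5, a stereogenic carbon that bears one hydrogen, a propyl group and C3; C3 is joined by a double bond to the methylene carbon C8. The other neighbour is C9, which bears a methyl group and is joined by a double bond to the methylene carbon C7. The propyl group and the methyl group both lie outside the ring of six atoms, the propyl group on C5 and the methyl group on C9.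

In the one step drawn, C7-C8 forms as a new carbon-carbon single bond and O6-C5 breaks. In the same step, C9-O6 rises to a double bond, C5-C3 rises to a double bond, C7-C9 drops to a single bond and C3-C8 drops to a single bond.

The product, `CCC/[CH:5]=[CH:3]/[CH2:8][CH2:7][C:9](C)=[O:6]`, is an open-chain ketone with one carbon-carbon double bond. C9 is its carbonyl carbon, with O6 as the carbonyl oxygen, and the methyl group remains on C9. C7 and C8 are now two adjacent methylene groups, and they link C9 to C3. The propyl group remains on C5, which keeps its one hydrogen and has become an alkene carbon. The stereogenic centre of the reactant is gone, and the double bond between C5 and C3 is drawn with the propyl group and C8 on opposite sides.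

As drawn, this reaction is a Claisen-type [3,3]-sigmatropic rearrangement of an allyl vinyl or allyl aryl ether, sulfide or amine; a card of that class is counted over 31 such reactions that we have computed ourselves, each with a path that joins its two ends; all of them are computed here along the path that passes through a boat-shaped saddle point and forms the new stereogenic double bond in the (E) form, start from a 2,4-disubstituted allyl vinyl ether, and vary in the group on the oxygen-bearing allyl carbon, with a methyl group on the oxygen-bearing vinyl carbon; of this reaction the same holds, and the card was counted without it. Energies are electronic energies at ωB97M-V/def2-TZVP//B3LYP-D3(BJ)/def2-SVP in the gas phase; a barrier counts from the minimum at the reactant end of the path. On the card the middle eight tenths of the barriers run from 27.0 kcal/mol to 34.2 kcal/mol, around a median of 30.1 kcal/mol: that median is the estimate for this reaction. The card's test on itself: each member is left out in turn and given the median of the others; the mean absolute error is 3.1 kcal/mol, and 13% of the estimates lie within two kcal/mol. For this reaction the calculation gives a barrier of 34.0 kcal/mol. This barrier lies inside the span in which eight of ten of the card's barriers lie. The estimate missed by 3.9 kcal/mol, too low; that is larger than the card's mean error of 3.1 kcal/mol. At the saddle point, C7-C8 measures 2.44 Å to 2.60 Å in eight of ten of the card's reactions; the estimate, their median, is 2.51 Å, the calculated length 2.44 Å, 0.07 Å apart; O6-C5 measures 1.95 Å to 2.00 Å in eight of ten of the card's reactions; the estimate, their median, is 1.98 Å, the calculated length 1.97 Å, 0.01 Å apart. By how far its bonds have changed, this is a central transition state.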